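Bonds to sort out in `N#Cc1cccc([C:7]2=[CH:1][CH2:4][C:9](=[O:6])[CH2:8]2)c1>>N#Cc1cccc([C:7]([CH:1]=[CH2:4])=[CH2:8])c1.[C-:9]#[O+:6]`: C4-C9 and C8-C9 have to break, two single bonds, both at C9.

As drawn, from left to right, this step is a cheletropic loss of carbon monoxide from a cyclic ketone to a diene.

Reactant first. It is a five-membered carbocycle, with ring atoms C7, C1, C4, C9 and C8 in that order and C8 bonded back to C7. Its ketone carbon is C9, double-bonded to O6 and flanked by the two methylene carbons C4 and C8. The ring double bond is C7-C1, with one hydrogen on C1. C7 bears no hydrogen; its substituent is a phenyl ring with a cyano group meta to the point of attachment. That aryl group is the one substituent on the five-membered ring. C4 is attached to the alkene at C1, and C8 is attached to it at C7, so the ketone carbon is tied to both ends of the alkene unit through one methylene carbon each.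

One molecule gives two. With both of its ring bonds broken, C9 leaves with O6 as carbon monoxide, drawn with a triple bond between C9 and O6, a formal negative charge on C9 and a formal positive charge on O6. The other four carbons make an open chain, C4, C1, C7, C8. In this chain C4-C1 rises to a double bond, C7-C8 rises to a double bond, and C1-C7 drops to a single bond. C4 and C8 are now terminal methylene ends of the new diene, C1 still bears its hydrogen, and C7 still bears the aryl group, on an inner carbon of the diene. All hydrogens stay on their carbons, and the aryl ring with its cyano group is the same on both sides of the arrow.

The geometries come from B3LYP-D3(BJ)/def2-SVP; the barriers, electronic energies in the gas phase, count from the reactant at its lowest located minimum. The barrier of this step: 55.5 kcal/mol at B3LYP/def2-SVP; 54.4 kcal/mol at B3LYP-D3(BJ)/def2-SVP; the move, -1.1 kcal/mol. Of its class 378 steps are computed alike: for them that move has a median of -1.1 kcal/mol, and eight of ten lie between -1.8 kcal/mol and -0.6 kcal/mol: this step lies inside that span. The barrier at B3LYP/def2-SVP with the class's median added came within 0.7 kcal/mol of the barrier at B3LYP-D3(BJ)/def2-SVP in eight of ten or more of these steps: allow for as much on a next step of the class. For this step too the sum came within the allowance: 54.4 kcal/mol, 0.0 kcal/mol from its barrier at B3LYP-D3(BJ)/def2-SVP.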